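Frontier orbital energies open this case, and they belong to the two molecules of the reaction `c1ccc([N-:4][N+:6]#[C:9]C2CC2)cc1.FC(F)(F)[N:1]=[CH2:3]>>FC(F)(F)[N:1]1[C:9](C2CC2)=[N:6][N:4](c2ccccc2)[CH2:3]1`. Here partner A is `[C:9](#[N+:6][N-:4]c1ccccc1)C1CC1`, which bears N4, N6 and C9, and partner B is `[CH2:3]=[N:1]C(F)(F)F`, which bears N1 and C3. Of the occupied orbitals, the calculation places the HOMO of partner A at -5.4 eV at B3LYP-D3(BJ)/def2-SVP, beside the HOMO of partner B at -8.4 eV at B3LYP-D3(BJ)/def2-SVP. The unoccupied orbitals comprise the LUMO of partner A at -1.1 eV at B3LYP-D3(BJ)/def2-SVP and the LUMO of partner B at -1.7 eV at B3LYP-D3(BJ)/def2-SVP. Across the two partners, the gap from the HOMO of partner A to the LUMO of partner B at B3LYP-D3(BJ)/def2-SVP, 3.7 eV, is smaller than the gap from the HOMO of partner B to the LUMO of partner A at B3LYP-D3(BJ)/def2-SVP, 7.3 eV.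

The step drawn here, read from left to right, is a 1,3-dipolar cycloaddition of a nitrile imine to an imine.

The drawing gives the connectivity. In partner A, C9 carries the cyclopropyl group and is triple-bonded to N6, which bears a formal positive charge. N6 is joined to N4, which carries the phenyl group and a formal negative charge. In partner B, N1 carries the trifluoromethyl group and is double-bonded to the methylene carbon C3. Two bonds form, C9-N1 and N4-C3, and a five-membered ring closes. N1-C3 drops to a single bond, and C9-N6 ends as a double bond. The drawing leaves several matters open. Which partner gives electrons? How long are the new bonds at the saddle point, and how far has each come? What does it cost to bend each partner into shape? How high is the barrier, and where does the step end?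

The bond orders are of Wiberg's kind, in the IAO basis and the charges are IAO charges, at B3LYP-D3(BJ)/def2-SVP. As to the electrons, partner A has given up 0.17 e of charge at the transition state, and partner B has taken up 0.17 e of charge at the transition state. The optimised saddle point has C9-N1 at 2.32 Å and N4-C3 at 2.19 Å at the transition state. In terms of progress, C9-N1 has made 18% of its change in bond order, and N4-C3 has made 30% of its change in bond order. On average the two forming bonds stand at 24% of their change in bond order. This is an early transition state.

For the energies that now come in, the setting, unless another is named: free energy (low modes after Grimme, 1 M), M06-2X/def2-TZVP//B3LYP-D3(BJ)/def2-SVP, the gas phase, with a barrier measured from the separated molecules. On the cost of bending, the electronic distortion energy of partner B at B3LYP-D3(BJ)/def2-SVP in the gas phase, 4.8 kcal/mol, is smaller than that of partner A, 10.6 kcal/mol. Opposite these costs stands an electronic interaction energy of -21.6 kcal/mol between the two distorted partners at the transition state at B3LYP-D3(BJ)/def2-SVP in the gas phase. As computed, level after level on the same structures (the saddle point and the minima on both sides, from B3LYP-D3(BJ)/def2-SVP), the barrier in free energy (low modes after Grimme, 1 M) above the separated molecules in the gas phase reads 6.9 kcal/mol at B3LYP-D3(BJ)/def2-SVP, 5.9 kcal/mol at B3LYP-D3(BJ)/6-31G(d), 6.9 kcal/mol at PBE0-D3(BJ)/def2-SVP, 9.1 kcal/mol at ωB97X-D/def2-SVP and 11.7 kcal/mol at M06-2X/def2-TZVP. In the calculation, the step ends with a reaction energy that comes to -44.7 kcal/mol in free energy (low modes after Grimme, 1 M) between the separate, relaxed molecules of the two sides at M06-2X/def2-TZVP//B3LYP-D3(BJ)/def2-SVP in the gas phase.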